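Both paths discussed here begin from one structure, `Clc1cccc([CH2:8][C:2][Cl:9])c1`. In it the divalent carbon C2 carries a chlorine atom and is joined to C8, and C8 carries H8, a second hydrogen and an aromatic ring with a further chlorine atom on it. The same atoms react on both paths. H8 moves from C8 to C2: the H8-C2 bond forms, the H8-C8 bond breaks, and C8-C2 rises to a double bond, all in the same step.

Read bond by bond, then, the two paths share one description. The fork lies in the name of the product. The Z-alkene path ends at `[Cl:9]/[CH:2]=[CH:8]\c1cccc(Cl)c1`, and the E-alkene path ends at `Cl/[CH:2]=[CH:8]/c1cccc(Cl)c1`. The two drawn products differ in how the chlorine atom on C2 and the ring on C8 stand across the new double bond.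

Three questions stay open. What distances do H8-C2 and H8-C8 have at each transition state? How high is each barrier above the shared reactant? And in which quantities do the two transition states part?

The geometries come first. For the Z-alkene path, the optimised structure has 1.39 Å for H8-C2 and 1.26 Å for H8-C8 at the Z-alkene transition state. The E-alkene path has 1.34 Å for H8-C2 and 1.29 Å for H8-C8 at the E-alkene transition state.

With both geometries in hand, the energies can enter. Barriers are counted from the reactant at its lowest located minimum; unless something else is named they are given in electronic energy, in the gas phase, at ωB97M-V/def2-TZVP//B3LYP-D3(BJ)/def2-SVP. How high are the two barriers, then? Going from the Z-alkene path to the E-alkene path lowers the barrier in electronic energy above the reactant at its lowest located minimum at ωB97M-V/def2-TZVP//B3LYP-D3(BJ)/def2-SVP in the gas phase by 1.9 kcal/mol, from 10.4 kcal/mol to 8.5 kcal/mol. Set side by side, the E-alkene path is favoured over the Z-alkene path, of the paths computed. This comparison covers two computed paths from one reactant, and the remaining questions concern their transition states and their products.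

What sets the two transition states apart? The distance from the migrating hydrogen to its receiving carbon comes up again here, now as a direct comparison: H8-C2 at the Z-alkene transition state, 1.39 Å, is longer than that bond at the E-alkene transition state, 1.34 Å. The other quantities of interest call for a definition, and bond orders are Wiberg bond orders in the IAO basis, at B3LYP-D3(BJ)/def2-SVP. With that in place, the two paths are about the same in the H8-C8 distance, the share of its change in bond order that H8-C2 has made and the share of its change in bond order that H8-C8 has made, all at the transition state.

The two ends of each reaction are the next thing to examine. How do the two alkenes stand relative to the shared reactant? The reaction energy in electronic energy between the separate, relaxed molecules of the two sides at ωB97M-V/def2-TZVP//B3LYP-D3(BJ)/def2-SVP in the gas phase on the Z-alkene path, -59.0 kcal/mol, and that on the E-alkene path, -59.9 kcal/mol, are about the same.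

A second pair of barriers remains to be set beside the first. The Z-alkene path has a barrier of 9.9 kcal/mol in electronic energy above the reactant at its lowest located minimum at B3LYP-D3(BJ)/def2-SVP in the gas phase on the Z-alkene path. The E-alkene path has a barrier of 8.9 kcal/mol in electronic energy above the reactant at its lowest located minimum at B3LYP-D3(BJ)/def2-SVP in the gas phase on the E-alkene path.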